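`O=[N+]([O-])[C@H:6]1[CH2:5][C:1](c2ccccc2)=[N:7]1>>O=[N+]([O-])/[CH:6]=[N:7]\[C:1](c1ccccc1)=[CH2:5]`

`CC(=O)[C@@H:6]1[CH2:5][C:1](c2ccccc2)=[N:7]1>>CC(=O)/[CH:6]=[N:7]\[C:1](c1ccccc1)=[CH2:5]`

Read from left to right, both reactions drawn here are of one class: each is a four-electron ring opening of a 1-azetine.

The single change between the two structures stands on C6: the nitro member carries a nitro group there, the acetyl member an acetyl group. Each reactant is a four-membered ring of three carbons and one nitrogen, with a phenyl group on one of the ring carbons. Going round the ring, C1 bears the phenyl group and is double-bonded to N7, N7 is joined to C6, C6 is joined to the methylene carbon C5, and C5 is joined to C1. The same bonds change in both reactions. C5-C6 breaks, and no new bond forms between atoms that were apart. C5-C1 rises to a double bond, N7-C6 rises to a double bond, and C1-N7 drops to a single bond. The changed group stands directly on C6, an atom that loses a bond. Each product is an open chain: C5 is now a terminal methylene, N7 stands between C1 and C6, C1 keeps the phenyl group, and C6 keeps its nitro or acetyl group and one hydrogen.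

A barrier means, for both members, the height above the reactant at its lowest located minimum; the energies at both levels rest on the geometries optimised at B3LYP-D3(BJ)/def2-SVP; two barriers that lie 1.0 kcal/mol or less apart count as too close to call; the numbers compared are electronic energies in the gas phase.

At B3LYP-D3(BJ)/def2-SVP, the nitro member has a barrier of 35.1 kcal/mol and the acetyl member one of 33.1 kcal/mol; the gap is 2.0 kcal/mol, and the lower barrier is the acetyl member's.

At B3LYP-D3(BJ)/def2-TZVP the barrier is 34.5 kcal/mol for the nitro member and 31.8 kcal/mol for the acetyl member; between the two lies a gap of 2.7 kcal/mol, the acetyl member being the lower.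

Going from B3LYP-D3(BJ)/def2-SVP to B3LYP-D3(BJ)/def2-TZVP, the barrier of the nitro member moves by -0.6 kcal/mol, that of the acetyl member by -1.3 kcal/mol; the acetyl member's barrier less the nitro member's makes a gap of -2.0 kcal/mol before the change and of -2.7 kcal/mol after, a move of 0.7 kcal/mol.

Across 399 counted pairs of 336 reactions in this class, the median size of a barrier's move is 1.3 kcal/mol, that of a gap's move 0.3 kcal/mol; 1.0 kcal/mol or less holds for eight of ten gaps; among the 266 pairs with a called gap at B3LYP-D3(BJ)/def2-SVP the order is the same at B3LYP-D3(BJ)/def2-TZVP for 243, the other way round for none and too close to call for 23; this pair is among those counted.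

As for a further pair of this class, the gap at B3LYP-D3(BJ)/def2-TZVP is usually found within 1.0 kcal/mol of the gap at B3LYP-D3(BJ)/def2-SVP; against a gap's 0.3 kcal/mol, a barrier's own median move is 1.3 kcal/mol: twice as much or more; these numbers leave aside how near either level comes to the truth.

This pair's own move of the gap, 0.7 kcal/mol, lies within the 1.0 kcal/mol of eight in ten; the order of the two holds, with the acetyl member the lower at B3LYP-D3(BJ)/def2-SVP as at B3LYP-D3(BJ)/def2-TZVP.

How often such an estimate holds was counted on some computed cases of the class; for further cases it may hold less often.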